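The ring in which the bonds change holds six atoms at the saddle point of `Br[C:1]([CH:5]=[CH2:6])=[CH2:2].CCC(=O)[C:7](C)=[CH2:4]>>CCC(=O)[C@:7]1(C)[CH2:2][C:1](Br)=[CH:5][CH2:6][CH2:4]1`. Going round it, the atoms are C1, C2, C7, C4, C6 and C5. The bromine sits on C1 of the first molecule, and C7 of the second carries a methyl group and the propanoyl group. Reading the drawings, C6-C4 forms and C2-C7 forms, while C5-C1 rises to a double bond. C6-C5 drops to a single bond, as do C1-C2 and C4-C7. The step drawn here, read from left to right, is a Diels-Alder reaction.

The saddle point here is exo, with the propanoyl carbonyl group s-cis to the reacting C4-C7 double bond, and it and the minima on both sides were optimised at B3LYP-D3(BJ)/def2-SVP. Every other level in this comparison is a single point on those same geometries.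

Whenever I read a barrier in a paper, I want to know what stands behind it. How far does the barrier of this saddle point differ from level to level? Which direction does each shift take? And what becomes of the reaction energy?

For the energies, unless something else is named, barriers are counted from the separated molecules and given in electronic energy, in the gas phase, at B3LYP-D3(BJ)/def2-SVP. Take the shifts one level at a time. Going from B3LYP-D3(BJ)/def2-SVP to B3LYP/def2-SVP//B3LYP-D3(BJ)/def2-SVP, in electronic energy in the gas phase, raises the barrier, counted from the separated molecules, by 10.9 kcal/mol. Next in line, going from B3LYP-D3(BJ)/def2-SVP to B3LYP/6-31G(d)//B3LYP-D3(BJ)/def2-SVP, in electronic energy in the gas phase, raises the barrier, counted from the separated molecules, by 10.2 kcal/mol. Turning to another name, going from B3LYP-D3(BJ)/def2-SVP to PBE0-D3(BJ)/def2-SVP//B3LYP-D3(BJ)/def2-SVP, in electronic energy in the gas phase, lowers the barrier, counted from the separated molecules, by 1.7 kcal/mol. Finally, going from B3LYP-D3(BJ)/def2-SVP to ωB97X-D/def2-TZVP//B3LYP-D3(BJ)/def2-SVP, in electronic energy in the gas phase, raises the barrier, counted from the separated molecules, by 7.2 kcal/mol.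

Now the barriers themselves, in the same order, starting from the level of the geometry. There the step has a barrier of 11.2 kcal/mol in electronic energy above the separated molecules at B3LYP-D3(BJ)/def2-SVP in the gas phase. Beside it stands a barrier of 22.1 kcal/mol in electronic energy above the separated molecules at B3LYP/def2-SVP//B3LYP-D3(BJ)/def2-SVP in the gas phase. Next comes a barrier of 21.4 kcal/mol in electronic energy above the separated molecules at B3LYP/6-31G(d)//B3LYP-D3(BJ)/def2-SVP in the gas phase. Then comes a barrier of 9.5 kcal/mol in electronic energy above the separated molecules at PBE0-D3(BJ)/def2-SVP//B3LYP-D3(BJ)/def2-SVP in the gas phase. The remaining single point gives a barrier of 18.4 kcal/mol in electronic energy above the separated molecules at ωB97X-D/def2-TZVP//B3LYP-D3(BJ)/def2-SVP in the gas phase.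

The product side is `CCC(=O)[C@@:7]1(C)[CH2:4][CH2:6][CH:5]=[C:1](Br)[CH2:2]1`, a six-membered ring with the bromine still on C1 and the methyl and propanoyl groups together on C7. For the whole step, the calculation arrives at a -44.1 kcal/mol reaction energy in electronic energy between the separate, relaxed molecules of the two sides at B3LYP-D3(BJ)/def2-SVP in the gas phase. Beside it stands a -34.4 kcal/mol reaction energy in electronic energy between the separate, relaxed molecules of the two sides at B3LYP/def2-SVP//B3LYP-D3(BJ)/def2-SVP in the gas phase. Next comes a -34.5 kcal/mol reaction energy in electronic energy between the separate, relaxed molecules of the two sides at B3LYP/6-31G(d)//B3LYP-D3(BJ)/def2-SVP in the gas phase. Then comes a -54.3 kcal/mol reaction energy in electronic energy between the separate, relaxed molecules of the two sides at PBE0-D3(BJ)/def2-SVP//B3LYP-D3(BJ)/def2-SVP in the gas phase. The remaining single point gives a -45.4 kcal/mol reaction energy in electronic energy between the separate, relaxed molecules of the two sides at ωB97X-D/def2-TZVP//B3LYP-D3(BJ)/def2-SVP in the gas phase.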